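I start at the methoxy group beside each moving bond, and at the ring atoms around it. The first drawing is `c1cc[c:7]([c:6]([cH:2]1)-[c:3]1[n:1]c(c(c2[c:5]1cccn2)O)-c1oc(nn1)C)[O:4]C`, molecule A. Its benzene ring sits on a fused pair of six-membered rings, and both of those rings hold a nitrogen. The second drawing is `c1[n:13][c:8](-[c:12]2[c:11](ccc(F)[cH:14]2)[O:10]C)[c:9]2cc([nH]c2n1)C1CCNCC1`, molecule B. Its benzene ring sits on a six-membered ring with two nitrogens, fused to a five-membered ring with one. Each shows a turn about the bond that joins two aromatic rings, through the plane. I compare the atoms at the axis. Each benzene ring offers the same pair of neighbours, and each partner ring offers the same kinds of neighbour. The difference there lies in the fused ring: the one attached at C5 has six members, and the one attached at C9 has five. Structures and energies come from a neural network potential, OrbMol v2. I carry one question forward: does the six-membered ring at C5 make the passage harder than the five-membered ring at C9?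

I take molecule A first. C3 is bonded to C5 and N1, and C6 is bonded to C2 and C7. Of the four atoms beside the axis of molecule A, C7 bears a methoxy group, C2 bears a hydrogen, C5 belongs to a fused ring and N1 is bare. In the flat form of molecule A C7 lines up with N1, and C2 with C5. At the outset the angle between the two ring planes of molecule A is about 60°, at the top 11°, at the finish about 60°. At the top, where C7 of molecule A meets N1, O4···N1 is down to 2.50 Å. Gas-phase electronic energy is meant, measured from the first minimum. I read a climb of 18.4 kcal/mol to the saddle point for molecule A. One starting conformer of each molecule was followed. The end minus the start of molecule A comes to 0.1 kcal/mol, and the two count as level. The potential was fitted to ωB97M-V in def2-TZVPD.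

Now I turn to molecule B. C8 is bonded to C9 and N13, and C12 is bonded to C11 and C14. Around C12-C8 of molecule B, C9 belongs to a fused ring, N13 is bare, C11 bears a methoxy group and C14 bears a hydrogen. At the top C11 of molecule B faces N13 and C14 faces C9. The angle between the two ring planes of molecule B reads 0° at the top, against about 55° at the outset and about 55° at the finish. Where C11 of molecule B passes N13, O10···N13 closes to 2.59 Å at the top. This time I note a climb of 6.9 kcal/mol to the saddle point for molecule B. The end minus the start of molecule B comes to 0.0 kcal/mol, and the two count as level. A single transition state was found per molecule, and more may exist.

I set the two climbs side by side. Molecule B passes over a barrier 11.5 kcal/mol lower than that of molecule A. Then I look away from the axis. Molecule A carries a hydroxy group and a methyl-bearing oxadiazole ring on its fused pair. Molecule B carries a piperidine ring on its five-membered ring and a fluorine on its benzene ring. These are different molecules, so a gap in barrier need not come from the axis alone.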